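`C[N-:5][N+:1]#[C:3]C(F)(F)F.CC(=O)[C:7]#[CH:6]`

A trifluoromethyl group sits on C3 of `C[N-:5][N+:1]#[C:3]C(F)(F)F`, a methyl group sits on N5, and N1 stands between those two atoms. In `CC(=O)[C:7]#[CH:6]` an acetyl group sits on C7, and the other alkyne carbon, C6, carries a hydrogen. The reaction as drawn is `C[N-:5][N+:1]#[C:3]C(F)(F)F.CC(=O)[C:7]#[CH:6]>>CC(=O)[c:7]1[n:5](C)[n:1][c:3](C(F)(F)F)[cH:6]1`. The step drawn here, read from left to right, is a 1,3-dipolar cycloaddition of a nitrile imine to an alkyne.

The nitrile imine is an open chain of three reacting atoms, C3, N1 and N5, with a triple bond between C3 and N1 and a single bond between N1 and N5. Its formal charges stand on the two nitrogens: plus on N1, minus on N5. C3 carries no hydrogen. The alkyne is a ketone whose carbonyl carbon is joined directly to C7, and the carbon-oxygen double bond of that group stands next to the triple bond C6-C7. Neither the carbonyl carbon nor its oxygen is a reacting atom.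

Two bonds form. C3-C6 joins the carbon bearing the trifluoromethyl group to the carbon bearing the hydrogen. N5-C7 joins the nitrogen bearing the methyl group to the carbon bearing the acetyl group. Written with localised bonds, the product has lost both triple bonds: C3-N1 drops to a double bond, and C6-C7 drops to a double bond. The product is an uncharged five-membered ring of C3, N1, N5, C7 and C6, with the acetyl group and the methyl group on neighbouring ring atoms.

On geometries from B3LYP-D3(BJ)/def2-SVP throughout: electronic energies in the gas phase, with barriers from the complex of the two partners. A complex of the two molecules lies 8.2 kcal/mol below them at B3LYP-D3(BJ)/def2-SVP, and the saddle point 3.6 kcal/mol below them: counted from the separated molecules the barrier would be negative, so the barriers here count from the complex. The depth of the complex is no sharp number here: in a double-zeta basis close partners borrow each other's basis functions, and that lowers both the complex and the transition state by a few kcal/mol against the separated molecules. This step's barrier reads 4.6 kcal/mol at B3LYP-D3(BJ)/def2-SVP and 8.2 kcal/mol at ωB97M-V/def2-TZVP, a move by +3.6 kcal/mol. The 153 steps of its class computed alike show +1.8 kcal/mol in the median for that change, eight of ten between +0.7 kcal/mol and +2.9 kcal/mol: this step lies over the upper end of that span. The barrier at B3LYP-D3(BJ)/def2-SVP with the class's median added came within 1.1 kcal/mol of the barrier at ωB97M-V/def2-TZVP in eight of ten or more of these steps: allow for as much on a next step of the class. On this step itself 4.6 kcal/mol with the median added gives 6.4 kcal/mol, 1.8 kcal/mol from the 8.2 kcal/mol at ωB97M-V/def2-TZVP: outside that allowance; without the median added the miss is 3.6 kcal/mol; this step is one of the 153 steps counted.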